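On seeing the structures, the forecaster thought of a substitution at a saturated carbon carried out inside one molecule. The reactant `C/[C:3]([N:5](C)[CH3:8])=[NH+:2]/[NH-:4]` carries a formal negative charge on N4 and a formal positive charge on N2, and the methyl carbon C8 is bonded to N5. In the product `C/[C:3](=[N:5]\C)[NH:2][NH:4][CH3:8]` the same methyl carbon is bonded to N4, no formal charge is drawn, C3-N2 has dropped to a single bond, and N5 is drawn with a double bond to C3. Between the two pictures C8-N4 forms and C8-N5 breaks. The reacting atoms N4, N2, C3, N5 and C8 make up a ring of five atoms at the transition state.

The forecaster reasoned that the lone pair of N4 would attack C8 from the side opposite N5. It reasoned that the methyl group would have to invert as the bond to N5 is given up. The forecaster judged the anionic nitrogen to be a very strong nucleophile, and it thought that the cationic part of the molecule would help N5 to depart. The forecaster concluded that the neutral product should lie well below the charge-separated reactant. Against this the forecaster argued that the five-membered arrangement would bend the angle of attack at C8 away from the linear one that such a substitution should want. It reasoned that this bending and the cost of a carbon with five neighbours would keep the barrier from being small. The forecaster inferred that a strongly exothermic step should have an early transition state. The forecaster pictured the bond to N5 as only stretched there, and it pictured the bond to N4 as still long.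

The geometry of the saddle point comes next, where the calculation gives lengths of 2.37 Å for C8-N4 and 2.16 Å for C8-N5 at the transition state. For what follows on bonding, the charges are IAO charges and the bond orders are of Wiberg's kind, in the IAO basis, at B3LYP-D3(BJ)/def2-SVP on the data set's geometries. The calculation finds C8-N4 with a bond order of 0.47 at the transition state and C8-N5 with a bond order of 0.44. On how far each has changed: C8-N4 stands at 45% of its change in bond order, and C8-N5 stands at 57% of its change in bond order. For the pair, on average the two forming and breaking bonds stand at 51% of their change in bond order. The two flanking bonds of the ring appear as N2-N4 with a bond order of 1.22 and C3-N5 with a bond order of 1.49. The calculation also assigns a charge of -0.46 e on N4 and a charge of -0.37 e on C8.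

The question of height remains, and here energies are given in electronic energy at B3LYP-D3/TZVP in the gas phase, unless something else is named, and a barrier is counted from the reactant as the data set optimised it on its own. Bond orders and charges are ours, at B3LYP-D3(BJ)/def2-SVP on the geometries of the RGD1 data set; the energies are that set's own, at B3LYP-D3/TZVP; the set assigned the saddle point to this reaction with a trained classifier, and it reports no path followed from it at a DFT level. The calculation gives a 41.8 kcal/mol barrier in electronic energy at B3LYP-D3/TZVP in the gas phase (above the reactant as the data set optimised it on its own). For the balance between the two sides it gives a reaction energy in electronic energy at B3LYP-D3/TZVP in the gas phase (between the molecules of the two sides, each as the data set optimised it on its own) that comes to -26.5 kcal/mol. For the back reaction it gives a reverse barrier in electronic energy at B3LYP-D3/TZVP in the gas phase (above the product as the data set optimised it on its own) that comes to 68.3 kcal/mol.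

The verdicts can now be set down item by item. On the barrier: the blind forecast of 30.0 kcal/mol for the barrier in electronic energy at B3LYP-D3/TZVP in the gas phase (above the reactant as the data set optimised it on its own) came out 11.8 kcal/mol too low. On the forming bond: the blind forecast of 2.15 Å for C8-N4 at the transition state came out 0.22 Å too short. On the breaking bond: the forecast of 1.95 Å for C8-N5 came out 0.21 Å too short. On the position of the saddle point: the blind forecast that the transition state would be early does not hold: this is a central transition state.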